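What the forecaster could see was the reaction as drawn, with its labelled atoms: `COC(=O)[C@@H]1[C@@H]([N+](=O)[O-])[C@H:9]2[CH:1]=[CH:2][C@@H:7]1[C:8](=O)[O:4]2>>O=[C:8]=[O:4].COC(=O)[C@@H]1[C@@H]([N+](=O)[O-])[CH:9]=[CH:1][CH:2]=[CH:7]1`. The bonds that change were given to it as well, along with the level and the medium. No number of the calculation was given to it. The step drawn here, read from left to right, is a retro-Diels-Alder loss of carbon dioxide from the bicyclic adduct of a 2-pyrone and an alkene. The structures can be read atom by atom. C7 and C9 are the two bridgeheads of the reactant. One bridge between them holds the double bond between C1 and C2. A second bridge runs from C7 through the carbonyl carbon C8 and the ring oxygen O4 to C9. The third bridge consists of two saturated carbons: the one bonded to C7 bears the ester group, and the one bonded to C9 bears the nitro group. Two bonds break, C7-C8 and C9-O4, and C8 leaves with O4 as carbon dioxide. In the same step O4-C8, C1-C9 and C7-C2 rise to double bonds, and C2-C1 drops to a single bond. The other product is a six-membered ring with two carbon-carbon double bonds, and its nitro and ester groups stand on neighbouring carbons. The forecaster mistakenly reasoned that both withdrawing groups should stabilise the partial charge that develops as the carbon-oxygen bond lengthens, though on C9 that charge is positive and is destabilised by such groups. It expected C7-C8 to be stretched at the transition state and C9-O4 to be stretched further. The forecaster judged the reaction strongly exothermic and entropically favoured, so the transition state should lie early. From its mistaken premise about the charge, the forecaster reasoned that the same groups should help the loss of carbon dioxide and expected a barrier in enthalpy kept down by their help. The first question is the geometry of the two bonds that break. The optimised structures have C7-C8 at 1.53 Å at the reactant end of the path and C7-C8 at 1.78 Å at the transition state. The forecast of 2.10 Å for C7-C8 was 0.32 Å too long. The carbon-oxygen bond has C9-O4 at 1.45 Å at the reactant end of the path and C9-O4 at 2.17 Å at the transition state. The forecast of 2.30 Å for C9-O4 was 0.13 Å too long, which counts as a hit. Bond order gives a second measure of the same two bonds. By bond order is meant the Wiberg bond order in the IAO basis, by charge the IAO charge, at B3LYP-D3(BJ)/def2-SVP. At the saddle point, the bond order of C7-C8 at the transition state, 0.60, is larger than that of C9-O4, 0.28. C7-C8 has covered 36% of the way to its product bond order at the transition state, and C9-O4 has covered 69% of the way to its product bond order. The two breaking bonds have made 53% of their change in bond order on average. The pair shows a synchronicity of 0.69 at the transition state. The blind forecast that the transition state would be early does not hold: the saddle point is central. As for the course of the reaction, the path runs in one stage. The ring bonds at the saddle point carry a C7-C2 bond order of 1.26 at the transition state, a C1-C9 bond order of 1.43 and a C2-C1 bond order of 1.45. The departing fragment has an O4-C8 bond order of 1.50. What remains is the energy of the step. Unless something else is named, barriers are counted from the minimum at the reactant end of the path and given in enthalpy, in the gas phase, at B3LYP-D3(BJ)/def2-TZVP//B3LYP-D3(BJ)/def2-SVP. The step carries a -17.1 kcal/mol reaction energy in enthalpy between the minima at the two ends of the path at B3LYP-D3(BJ)/def2-TZVP//B3LYP-D3(BJ)/def2-SVP in the gas phase. The medium is the next variable. At B3LYP-D3(BJ)/def2-SVP, in electronic energy, the SMD (solvation model based on density) continuum model of acetonitrile in place of the gas phase lowers the barrier, counted from the reactant at its lowest located minimum, by 1.6 kcal/mol. At B3LYP-D3(BJ)/def2-SVP, in electronic energy, the SMD (solvation model based on density) continuum model of toluene in place of the gas phase moves the barrier, counted from the reactant at its lowest located minimum, by 0.7 kcal/mol: the two values count as about the same. The climb to the saddle point comes last, at each of the levels used. With the saddle point and the minima on both sides kept as optimised at B3LYP-D3(BJ)/def2-SVP, the barrier in enthalpy above the minimum at the reactant end of the path in the gas phase comes to 29.8 kcal/mol at B3LYP-D3(BJ)/def2-SVP, 35.3 kcal/mol at PBE0-D3(BJ)/def2-SVP, 33.8 kcal/mol at PBE0-D3(BJ)/def2-TZVP, 37.4 kcal/mol at ωB97M-V/def2-TZVP and 27.6 kcal/mol at B3LYP-D3(BJ)/def2-TZVP. The blind forecast of 28.0 kcal/mol for the barrier in enthalpy above the minimum at the reactant end of the path at B3LYP-D3(BJ)/def2-TZVP//B3LYP-D3(BJ)/def2-SVP in the gas phase was 0.4 kcal/mol too high, which counts as a hit. For steps of this kind the more reliable ωB97M-V/def2-TZVP puts the reaction energy about 8 kcal/mol higher than B3LYP-D3(BJ)/def2-TZVP does, which would make it about -9 kcal/mol in enthalpy for this step.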